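`CC(=O)[CH:9]=[N+:5]=[N-:1].COC[C:4]#[N:2]>>COC[C:4]1=[N:2][N:1]=[N:5][C@@H:9]1C(C)=O`

`[CH2:9]=[N+:5]=[N-:1].COC[C:4]#[N:2]>>COC[C:4]1=[N:2][N:1]=[N:5][CH2:9]1`

Read from left to right, both reactions drawn here are of one class: each is a 1,3-dipolar cycloaddition of a diazo compound to a cyano group.

One change separates the two structures: the acetyl member has an acetyl group on C9 where the hydrogen member has a hydrogen. Notes to self, so I can redraw this cold. In each member a diazo compound meets methoxyacetonitrile. The diazo unit runs C9, N5, N1: C9 is the carbon, double-bonded to N5; N5 carries the formal plus charge and the end atom N1 the formal minus. In the hydrogen member the diazo compound is diazomethane, with two hydrogens on C9. In the acetyl member C9 keeps one hydrogen, and the carbonyl carbon of the acetyl group is bonded straight to it. The cyano group of the partner is C4 triple-bonded to N2, and C4 carries the methoxymethyl group. In both members two bonds form, C9-C4 and N1-N2, so the acetyl group stands on an atom that gains a bond. C9-N5 drops to a single bond, C4-N2 drops to a double bond, and no bond breaks outright. Each product is a neutral five-membered ring, running C4, N2, N1, N5, C9. In the acetyl member's product C9 is drawn with a defined configuration.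

The zero of both barriers is the separated molecules; the barriers are given in electronic energy, all of them at B3LYP-D3(BJ)/def2-SVP; each structure is the one optimised in the gas phase, with the solvent model added by a single-point calculation; gaps of 1.0 kcal/mol or less are left uncalled.

In the gas phase one finds a barrier of 19.1 kcal/mol for the acetyl member and of 14.1 kcal/mol for the hydrogen member; the gap is 5.0 kcal/mol, and the lower barrier is the hydrogen member's.

The acetyl member comes to a barrier of 21.2 kcal/mol in a conductor-like polarizable continuum model of acetonitrile, the hydrogen member to one of 13.4 kcal/mol: the hydrogen member has the lower barrier, by 7.8 kcal/mol.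

The acetyl member's barrier moves by +2.1 kcal/mol from the gas phase to the conductor-like model of acetonitrile, the hydrogen member's by -0.7 kcal/mol; the gap between the two, counted as the hydrogen member's barrier less the acetyl member's, changes from -5.0 kcal/mol to -7.8 kcal/mol, by 2.8 kcal/mol.

For the 32 pairs counted in this class, which 31 reactions make up, by size, the median move is 0.9 kcal/mol for a barrier and 1.0 kcal/mol for a gap, and eight gaps of ten move by 2.3 kcal/mol or less; the order that is called in the gas phase, in 23 pairs, stands in the conductor-like model of acetonitrile in 20, is turned round in none and is too close to call in 3; the count takes in this pair too.

As for a further pair of this class, carry the gap over from the gas phase to the conductor-like model of acetonitrile unchanged and allow 2.3 kcal/mol, which covers eight cases of ten; the barriers themselves move no further in this class: 0.9 kcal/mol in the median against 1.0 kcal/mol; none of these numbers says how accurate the continuum model is.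

This pair's gap moves by 2.8 kcal/mol, beyond the allowance of 2.3 kcal/mol; the order of the two holds, with the hydrogen member the lower in the gas phase as in the conductor-like model of acetonitrile.

How often such an estimate holds was counted on some computed cases of the class; for further cases it may hold less often.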